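`CC[C:2]#[N+:7][N-:8]C.Cl[C:5]#[CH:3]>>CC[c:2]1[n:7][n:8](C)[c:5](Cl)[cH:3]1`

`C[N-:8][N+:7]#[C:2]c1ccc(F)cc1.Cl[C:5]#[CH:3]>>C[n:8]1[n:7][c:2](-c2ccc(F)cc2)[cH:3][c:5]1Cl`

The pair shown is made of two reactions of a single class: from left to right as drawn, a 1,3-dipolar cycloaddition of a nitrile imine to an alkyne each time.

Notes to self. Same in both, the ethyl member and the 4-fluorophenyl member: one partner on the left-hand side is chloroethyne, with chlorine on C5 and hydrogen on C3. The other is the nitrile imine, a chain of C2, N7 and N8, with a formal plus on N7, a formal minus on N8 and a methyl group on N8. The right-hand side is a single uncharged molecule, a five-membered ring running C2, N7, N8, C5, C3. Two bonds are new on the right: C2-C3 and N8-C5. As drawn, no pair of bonded atoms comes apart. What is gone are the two triple bonds, C2-N7 and C3-C5: each atom pair stays joined, now by a ring bond. The formal charges on N7 and N8 are gone too. The one group that is changed is the one on C2: ethyl in the ethyl member, 4-fluorophenyl in the 4-fluorophenyl member. On both sides it stands directly on C2, an atom whose bonds change; on the right, C2 is a ring atom. The ethyl group joins C2 through its methylene carbon, the 4-fluorophenyl group through a phenyl ring carbon, with the fluorine further off, at the opposite ring position.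

Structures are not part of the comparison: reactants and products are the gas-phase ones in both media; either member's reaction energy is a difference between the separate, relaxed molecules of the two sides: right-hand side less left-hand side; neither the kind of energy nor the level changes: each number is an electronic reaction energy at B3LYP-D3(BJ)/def2-SVP; reaction energies are ranked with their signs, the more negative being the lower, and not ranked at 1.0 kcal/mol or less apart.

For the reaction energy in the gas phase the calculation returns -117.1 kcal/mol for the ethyl member and -117.9 kcal/mol for the 4-fluorophenyl member: too close to call, the difference being 0.8 kcal/mol.

The ethyl member's reaction energy in a conductor-like polarizable continuum model of toluene amounts to -115.9 kcal/mol, the 4-fluorophenyl member's to -117.2 kcal/mol, so that the 4-fluorophenyl member lies 1.3 kcal/mol lower.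

The difference, the 4-fluorophenyl member's reaction energy less the ethyl member's, is what a formal exchange would cost or give: the 4-fluorophenyl member's reaction forwards together with the ethyl member's backwards.

From the gas phase to the conductor-like model of toluene, +1.2 kcal/mol is the shift of the ethyl member's reaction energy and +0.7 kcal/mol that of the 4-fluorophenyl member's; that takes the difference from -0.8 kcal/mol to -1.3 kcal/mol: a change of 0.5 kcal/mol.

For this class the count runs over 114 pairs, which draw on 136 reactions: the median sizes are 0.8 kcal/mol for the shift of a reaction energy and 0.3 kcal/mol for the change of a difference; in eight pairs out of ten the change stays at 0.7 kcal/mol or less; a lower member can be named in the gas phase in 87 pairs: in the conductor-like model of toluene the same member is lower in 83, the other in none, and the call is too close in 4; this pair was itself counted.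

If a further pair from the class is to be judged, no correction is applied: the difference in the gas phase is taken over in the conductor-like model of toluene, and eight times out of ten that misses by 0.7 kcal/mol or less; of the 87 ranked pairs the ranking survives in 83; for a single reaction energy the median shift is 0.8 kcal/mol, two times the difference's 0.3 kcal/mol or more; what is measured is the change of medium, not the error of the continuum model.

The rule, applied to this pair, misses by 0.5 kcal/mol, within the 0.7 kcal/mol allowed; and a ranking is possible in the conductor-like model of toluene (the 4-fluorophenyl member lower) but not in the gas phase.

How often such an estimate holds was counted on some computed cases of the class; for further cases it may hold less often.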